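The bonds at stake in `N#CC[C:9](CC#N)=[S+:2][O-:7].c1coc([C:5]#[CH:8])n1>>N#CC[C:9]1(CC#N)[S:2][O:7][C:5](c2ncco2)=[CH:8]1` are two new ones, C9-C8 and O7-C5. C9-S2 drops to a single bond, and C8-C5 drops to a double bond. As drawn, no bond breaks. C9 carries the two cyanomethyl arms, and the oxazole ring stands on C5. As drawn, from left to right, this step is a 1,3-dipolar cycloaddition of a sulfine (a thiocarbonyl oxide) to an alkyne. At the saddle point the reacting atoms C9, S2, O7, C5 and C8 form a ring of five atoms.

What has to be known before a barrier for this step means anything? Its level, to begin with. The saddle point and the minima on both sides were optimised at B3LYP-D3(BJ)/def2-SVP, and each further level is a single point on those geometries. How high is the saddle point at the geometry's own level? What does each single point give for it? And how far does each stand from the geometry's own number? What follows is electronic energy at B3LYP-D3(BJ)/def2-SVP in the gas phase wherever nothing else is named, with each barrier counted from the separated molecules.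

The calculation gives a 9.9 kcal/mol barrier in electronic energy above the separated molecules at B3LYP-D3(BJ)/def2-SVP in the gas phase. Is that figure tied to its level? The first single point brings a 17.4 kcal/mol barrier in electronic energy above the separated molecules at B3LYP/6-31G(d)//B3LYP-D3(BJ)/def2-SVP in the gas phase. The second comes in at a 14.5 kcal/mol barrier in electronic energy above the separated molecules at M06-2X/6-31G(d)//B3LYP-D3(BJ)/def2-SVP in the gas phase. Next comes a 9.8 kcal/mol barrier in electronic energy above the separated molecules at PBE0-D3(BJ)/def2-SVP//B3LYP-D3(BJ)/def2-SVP in the gas phase. The last single point yields a 16.2 kcal/mol barrier in electronic energy above the separated molecules at ωB97X-D/def2-SVP//B3LYP-D3(BJ)/def2-SVP in the gas phase.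

And the energy of the whole step, from the two reactants to `N#CCC1(CC#N)C=C(c2ncco2)OS1`? The geometry's own level returns a -66.7 kcal/mol reaction energy in electronic energy between the separate, relaxed molecules of the two sides at B3LYP-D3(BJ)/def2-SVP in the gas phase. The single points have to be asked in the same order, beginning with a -58.6 kcal/mol reaction energy in electronic energy between the separate, relaxed molecules of the two sides at B3LYP/6-31G(d)//B3LYP-D3(BJ)/def2-SVP in the gas phase. The second brings a -71.9 kcal/mol reaction energy in electronic energy between the separate, relaxed molecules of the two sides at M06-2X/6-31G(d)//B3LYP-D3(BJ)/def2-SVP in the gas phase. The third brings a -74.2 kcal/mol reaction energy in electronic energy between the separate, relaxed molecules of the two sides at PBE0-D3(BJ)/def2-SVP//B3LYP-D3(BJ)/def2-SVP in the gas phase. The last brings a -71.3 kcal/mol reaction energy in electronic energy between the separate, relaxed molecules of the two sides at ωB97X-D/def2-SVP//B3LYP-D3(BJ)/def2-SVP in the gas phase.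

One question remains open: the distance of each barrier from the geometry's own number, level by level. For the first single point, in electronic energy in the gas phase, the change from B3LYP-D3(BJ)/def2-SVP to B3LYP/6-31G(d)//B3LYP-D3(BJ)/def2-SVP raises the barrier, counted from the separated molecules, by 7.4 kcal/mol. For the second, in electronic energy in the gas phase, the change from B3LYP-D3(BJ)/def2-SVP to M06-2X/6-31G(d)//B3LYP-D3(BJ)/def2-SVP raises the barrier, counted from the separated molecules, by 4.6 kcal/mol. For the third, in electronic energy in the gas phase, the change from B3LYP-D3(BJ)/def2-SVP to PBE0-D3(BJ)/def2-SVP//B3LYP-D3(BJ)/def2-SVP moves the barrier, counted from the separated molecules, by 0.2 kcal/mol, which counts as about the same. And for the last, in electronic energy in the gas phase, the change from B3LYP-D3(BJ)/def2-SVP to ωB97X-D/def2-SVP//B3LYP-D3(BJ)/def2-SVP raises the barrier, counted from the separated molecules, by 6.2 kcal/mol. Outside that comparison, ωB97M-V/def2-TZVP, which benchmarks usually find more accurate, gives this step a barrier of 21.2 kcal/mol and a reaction energy of -56.3 kcal/mol on the same geometries.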